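On seeing `C/[CH:3]=[C:9](/N)N[CH2:8][C:7](=O)O` set beside `C[C@@H:3]([C:7](=O)O)[C@@:9]1(N)[CH2:8]N1`, the forecaster thought of a shift of the carboxyl carbon across a short carbon framework. The drawn structures fix the bookkeeping. The carboxyl carbon C7 is attached to the methylene carbon C8 in the reactant and to C3 in the product. C8 is linked through a nitrogen atom to C9, and in the product the C8-C9 bond closes, so that C8, C9 and that nitrogen make up a three-membered ring. C9 carries a second, free amino group throughout, and C3 carries the methyl group. With its labels the step reads `C/[CH:3]=[C:9](/N)N[CH2:8][C:7](=O)O>>C[C@@H:3]([C:7](=O)O)[C@:9]1(N)N[CH2:8]1`.

The forecaster reasoned that the two nitrogen atoms on C9 push electron density toward C3, and that this should help C3 reach for C7. It reasoned that nothing in the molecule helps C7 to depart from C8. To the forecaster this was a plain bond from an alkyl carbon to a carbonyl carbon, one that would have to be opened by the approaching C3. A migration in which one carbon is shared between an old and a new partner while a small ring closes was expected to be costly, and the barrier guessed was set accordingly. The forecaster argued that the product gives up the conjugation of the double bond with the nitrogen lone pairs and pays for the small ring. The step was therefore expected to cost energy overall, and the transition state was expected to lie on the product side. The forecaster pictured C7 bridging C8 and C3, and it expected the old bond to be stretched beyond the length of the new one.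

Geometry comes first among the computed results. The reacting atoms C3, C7, C8 and C9 form a ring of four atoms at the saddle point. For the migrating carbon and its new partner, the optimised structure has C7-C3 at 1.56 Å at the transition state, to be set beside C7-C3 at 1.52 Å at the product end of the path. The blind forecast of 2.05 Å for C7-C3 at the transition state came out 0.49 Å too long. The bond that C7 leaves starts from C8-C7 at 1.52 Å at the reactant end of the path, and the saddle point shows C8-C7 at 2.00 Å at the transition state. On this distance, the forecast of 2.20 Å for C8-C7 came out 0.20 Å too long. The ring-closing contact completes the set, with C8-C9 at 2.06 Å against C8-C9 at 1.50 Å at the product end of the path.

Lengths alone do not tell how much of each bond is present, and for that question a definition is needed: the bond orders are of Wiberg's kind, in the IAO basis and the charges are IAO charges, at B3LYP-D3(BJ)/def2-SVP. By this measure C7-C3 has made 90% of its change in bond order at the transition state, while C8-C7 has made 47% of its change in bond order. For the closure of the small ring, C8-C9 has made 20% of its change in bond order. The former double bond appears as C9-C3 with a bond order of 0.99. The spread among these bonds is summarised by a synchronicity of 0.64 at the transition state, and along the path the bonds change in one stage. The charges can be followed atom by atom. The methylene carbon goes from a charge of -0.19 e on C8 at the reactant end of the path to a charge of -0.32 e on C8 at the transition state. Its future ring partner goes from a charge of 0.20 e on C9 at the reactant end of the path to a charge of 0.37 e on C9 at the transition state.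

Where the saddle point stands between the two minima is the next question. On average the three forming and breaking bonds stand at 52% of their change in bond order. Regarding its position, the blind forecast that the transition state would be late does not hold: this is a central transition state.

The energies remain, and their convention is stated once: energies are given in electronic energy at ωB97M-V/def2-TZVP//B3LYP-D3(BJ)/def2-SVP in the gas phase, unless something else is named, and a barrier is counted from the minimum at the reactant end of the path. Between the two ends, the calculation finds an 11.3 kcal/mol reaction energy in electronic energy between the minima at the two ends of the path at ωB97M-V/def2-TZVP//B3LYP-D3(BJ)/def2-SVP in the gas phase. The height of the saddle point was evaluated with three functionals on one geometry: with the saddle point and the minima on both sides kept as optimised at B3LYP-D3(BJ)/def2-SVP, the barrier in electronic energy above the minimum at the reactant end of the path in the gas phase comes to 69.4 kcal/mol at B3LYP-D3(BJ)/def2-SVP, 67.4 kcal/mol at M06-2X/def2-TZVP and 66.2 kcal/mol at ωB97M-V/def2-TZVP. The blind forecast of 56.0 kcal/mol for the barrier in electronic energy above the minimum at the reactant end of the path at ωB97M-V/def2-TZVP//B3LYP-D3(BJ)/def2-SVP in the gas phase came out 10.2 kcal/mol too low.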